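We begin with what sits on the reacting atoms. In `[CH:2]#[N+:1][N-:6]c1ccccc1`, N6 carries the phenyl group and C2 carries a hydrogen. We pair this molecule with `[CH:9]#[C:7]OCC`, in which the terminal carbon C9 carries a hydrogen and an ethoxy oxygen stands directly on C7. The labelled reaction on our board is `c1ccc([N-:6][N+:1]#[CH:2])cc1.CCO[C:7]#[CH:9]>>CCO[c:7]1[n:6](-c2ccccc2)[n:1][cH:2][cH:9]1`. Two bonds form, C2-C9 and N6-C7, and the product has a five-membered ring.

Now we make the one change. In `[CH:9]#[C:7]COC`, a methylene stands between the oxygen and C7, and the reaction becomes `c1ccc([N-:6][N+:1]#[CH:2])cc1.COC[C:7]#[CH:9]>>COC[c:7]1[n:6](-c2ccccc2)[n:1][cH:2][cH:9]1`. The group that varies sits on C7, an atom that gains a bond.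

The forecaster reasoned that the ethoxy oxygen would donate lone-pair density into the triple bond. It expected C9 to become electron-rich and C7 to take on partial positive character. That pattern should suit the attack of C9 on C2. The forecaster thought the oxygen should also stabilise positive character at C7. The methoxymethyl group was thought to behave like an alkyl group and to be insulated from C7 by its saturated carbon. The forecaster concluded that the ethoxy member should have the lower barrier by a clear gap.

The level is ωB97M-V/def2-TZVP//B3LYP-D3(BJ)/def2-SVP in the gas phase, the energies are given in electronic energy and a barrier is counted from the separated molecules, unless something else is named. Now the two barriers. The blind forecast that the ethoxy member would have the lower barrier does not hold: the barrier in electronic energy above the separated molecules at ωB97M-V/def2-TZVP//B3LYP-D3(BJ)/def2-SVP in the gas phase for the methoxymethyl member, 6.4 kcal/mol, is lower than that for the ethoxy member, 8.2 kcal/mol. Written as one difference, the barrier in electronic energy above the separated molecules at ωB97M-V/def2-TZVP//B3LYP-D3(BJ)/def2-SVP in the gas phase of the ethoxy member lies 1.8 kcal/mol above that of the methoxymethyl member. On the size of that difference, the blind forecast of 2.5 kcal/mol for the gap by which the ethoxy member would lie below the other, both barriers taken in electronic energy above the separated molecules at ωB97M-V/def2-TZVP//B3LYP-D3(BJ)/def2-SVP in the gas phase, came out 4.3 kcal/mol too large.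

We go to the transition states, where in each member the reacting atoms form a ring of five atoms. The changed group stands on C7. The bond we ask about next is the one from C7 to N6. N6-C7 at the transition state of the methoxymethyl member, 2.57 Å, is longer than that bond at the transition state of the ethoxy member, 2.49 Å. Then we look at the bond at the terminal carbon C9, and C2-C9 at the transition state of the ethoxy member, 2.35 Å, is longer than that bond at the transition state of the methoxymethyl member, 2.27 Å.

The bond orders are of Wiberg's kind, in the IAO basis, at B3LYP-D3(BJ)/def2-SVP. The two members are about the same in the share of its change in bond order that C2-C9 has made and the share of its change in bond order that N6-C7 has made, all at the transition state. Along the path, the transition state is early in both members.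

We now look at where the step ends, in `CCOc1ccnn1-c1ccccc1` and `COCc1ccnn1-c1ccccc1`. Here the reaction energy in electronic energy between the separate, relaxed molecules of the two sides at ωB97M-V/def2-TZVP//B3LYP-D3(BJ)/def2-SVP in the gas phase for the ethoxy member, -117.5 kcal/mol, is lower than that for the methoxymethyl member, -112.1 kcal/mol. A second pair of barriers stands beside the first, and the barrier in electronic energy above the separated molecules at B3LYP-D3(BJ)/def2-SVP in the gas phase for the methoxymethyl member, 2.9 kcal/mol, is lower than that for the ethoxy member, 4.4 kcal/mol.

Which way does the N6-C7 distance go with the barrier in this pair?

In this pair the lower barrier in electronic energy above the separated molecules at ωB97M-V/def2-TZVP//B3LYP-D3(BJ)/def2-SVP in the gas phase goes with the longer N6-C7 distance at the transition state.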